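Question: what barrier does the step `CC[C:7](=O)[O:4]/[CH:9]=[N:2]/c1ccc(Cl)cc1>>CC[C:7](=O)[N:2](c1ccc(Cl)cc1)[CH:9]=[O:4]` have at each level applied to one set of geometries, and how far does each value differ from the value at the level of those geometries?

In the reactant, C7 carries an ethyl group and a carbonyl oxygen and is bonded to O4. O4 is bonded to C9, which holds one hydrogen and a double bond to N2, and N2 carries a chlorophenyl ring. In the product, N2 holds three groups: that ring, C7 with its ethyl group and carbonyl oxygen, and C9, now a carbon with one hydrogen and a double bond to O4. So N2-C7 forms and O4-C7 breaks, C9-O4 rises to a double bond and C9-N2 drops to a single bond.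

The step drawn here, read from left to right, is a Mumm rearrangement.

The saddle point and the minima on both sides were optimised at B3LYP-D3(BJ)/def2-SVP, in gas phase; every other level named below is a single point on those geometries. Two things stay open. How high is the barrier at the level of the geometries? How far from that value does each other level stand, taken one functional after another and one basis set after another?

Energies are given in electronic energy at B3LYP-D3(BJ)/def2-SVP in the gas phase and a barrier is counted from the reactant at its lowest located minimum, unless something else is named. The path from `CCC(=O)O/C=N/c1ccc(Cl)cc1` to `CCC(=O)N(C=O)c1ccc(Cl)cc1` crosses a 22.1 kcal/mol barrier above the reactant at its lowest located minimum, in electronic energy at B3LYP-D3(BJ)/def2-SVP in the gas phase. For the step as a whole there is a reaction energy that comes to -13.2 kcal/mol between the reactant and the product, each at its lowest located minimum, in electronic energy at B3LYP-D3(BJ)/def2-SVP in the gas phase.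

Changing the basis set alone leads to B3LYP-D3(BJ)/6-31G(d). On those geometries the step has a 21.7 kcal/mol barrier above the reactant at its lowest located minimum, in electronic energy at B3LYP-D3(BJ)/6-31G(d)//B3LYP-D3(BJ)/def2-SVP in the gas phase. The two ends of the step have a reaction energy that comes to -11.8 kcal/mol between the reactant and the product, each at its lowest located minimum, in electronic energy at B3LYP-D3(BJ)/6-31G(d)//B3LYP-D3(BJ)/def2-SVP in the gas phase. From B3LYP-D3(BJ)/def2-SVP to B3LYP-D3(BJ)/6-31G(d)//B3LYP-D3(BJ)/def2-SVP the barrier, counted from the reactant at its lowest located minimum, moves by 0.4 kcal/mol: the two values count as about the same; both barriers are in electronic energy in the gas phase.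

Keeping that basis set and changing the functional leads to M06-2X/6-31G(d). The saddle point now stands at a 27.7 kcal/mol barrier above the reactant at its lowest located minimum, in electronic energy at M06-2X/6-31G(d)//B3LYP-D3(BJ)/def2-SVP in the gas phase. For the two ends the calculation has a reaction energy that comes to -10.3 kcal/mol between the reactant and the product, each at its lowest located minimum, in electronic energy at M06-2X/6-31G(d)//B3LYP-D3(BJ)/def2-SVP in the gas phase. From B3LYP-D3(BJ)/def2-SVP to M06-2X/6-31G(d)//B3LYP-D3(BJ)/def2-SVP the barrier, counted from the reactant at its lowest located minimum, rises by 5.6 kcal/mol; both barriers are in electronic energy in the gas phase.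

The next functional comes first with the basis set of the geometries, as PBE0-D3(BJ)/def2-SVP. The step then has a 22.7 kcal/mol barrier above the reactant at its lowest located minimum, in electronic energy at PBE0-D3(BJ)/def2-SVP//B3LYP-D3(BJ)/def2-SVP in the gas phase, and its two ends stand apart in a sentence of their own. They have a reaction energy that comes to -13.8 kcal/mol between the reactant and the product, each at its lowest located minimum, in electronic energy at PBE0-D3(BJ)/def2-SVP//B3LYP-D3(BJ)/def2-SVP in the gas phase. From B3LYP-D3(BJ)/def2-SVP to PBE0-D3(BJ)/def2-SVP//B3LYP-D3(BJ)/def2-SVP the barrier, counted from the reactant at its lowest located minimum, moves by 0.6 kcal/mol: the two values count as about the same; both barriers are in electronic energy in the gas phase.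

With another basis set this functional becomes PBE0-D3(BJ)/def2-TZVP. On the same geometries the calculation yields a 22.3 kcal/mol barrier above the reactant at its lowest located minimum, in electronic energy at PBE0-D3(BJ)/def2-TZVP//B3LYP-D3(BJ)/def2-SVP in the gas phase. Reactant and product have a reaction energy that comes to -11.6 kcal/mol between the reactant and the product, each at its lowest located minimum, in electronic energy at PBE0-D3(BJ)/def2-TZVP//B3LYP-D3(BJ)/def2-SVP in the gas phase. From B3LYP-D3(BJ)/def2-SVP to PBE0-D3(BJ)/def2-TZVP//B3LYP-D3(BJ)/def2-SVP the barrier, counted from the reactant at its lowest located minimum, moves by 0.2 kcal/mol: the two values count as about the same; both barriers are in electronic energy in the gas phase.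

One level remains, ωB97X-D/def2-TZVP, which has that basis set with a further functional. Here the step meets a 24.4 kcal/mol barrier above the reactant at its lowest located minimum, in electronic energy at ωB97X-D/def2-TZVP//B3LYP-D3(BJ)/def2-SVP in the gas phase. Its two ends have a reaction energy that comes to -12.7 kcal/mol between the reactant and the product, each at its lowest located minimum, in electronic energy at ωB97X-D/def2-TZVP//B3LYP-D3(BJ)/def2-SVP in the gas phase. From B3LYP-D3(BJ)/def2-SVP to ωB97X-D/def2-TZVP//B3LYP-D3(BJ)/def2-SVP the barrier, counted from the reactant at its lowest located minimum, rises by 2.3 kcal/mol; both barriers are in electronic energy in the gas phase.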